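The first reaction is drawn as `C[C:9](=[NH2+])[C@@:13]1(O)[CH-:4][N:3]1C>>C/[C:9](N)=[C:13](O)\[CH:4]=[N:3]/C`, and the second reaction as `[H]/N=[CH:11]\[C:7](C)=[O+:10]/[CH2-:6]>>C[C:7]([O:10][CH3:6])=[C:11]=N`. Which stands the higher, the barrier to opening the three-membered ring of the first reaction or the barrier to shifting a hydrogen from one carbon to another in the second reaction, and how far apart do the two lie in electronic energy and in free energy?

The reactant of the first reaction is built on a three-membered ring of two carbons and one nitrogen, an aziridine. N3 is the ring nitrogen and carries a methyl group. C13 is a ring carbon with a hydroxyl group and, outside the ring, a bond to C9. C4 is the other ring carbon; it has one hydrogen and a formal negative charge. C9 carries a methyl group and a double bond to a nitrogen with two hydrogens, and that nitrogen bears the formal positive charge. The molecule therefore holds two opposite formal charges, one on the ring and one beside it, and is neutral overall. Of the three ring bonds, C13-N3 breaks, so the ring opens and N3, C4 and C13 end up in an open chain. C4-N3 rises to a double bond, and C4 keeps its one hydrogen; N3 keeps its methyl group, and the two atoms now make up an imine. C13-C9 rises to a double bond. C13 keeps its hydroxyl group and C9 its methyl group, while the nitrogen on C9 is drawn with a single bond in the product, an amino group with its two hydrogens. The bond joining the two former ring carbons is drawn single on both sides of the arrow. Read along the chain, N3, C4, C13 and C9 stand in a row, joined by a double, a single and a double bond. The carbon-carbon double bond of the product thus carries a hydroxyl group at one end and an amino group at the other. The product has no ring and no formal charges, and every hydrogen sits on the atom that carried it in the reactant.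

The second reaction has no ring on either side. Its reactant has six heavy atoms, none of them in a ring. C7 carries a methyl group, is joined to C11 and has a double bond to O10. O10 bears the formal positive charge and is also joined to C6, a carbon with two hydrogens and the formal negative charge. C11 has one hydrogen, H11, and a double bond to a nitrogen with one hydrogen of its own, an imine group. In the step H11 changes carbon: C11-H11 breaks and C6-H11 forms. C6 now has three hydrogens, and the atoms O10 and C6 make up a methoxy group on C7. C7-C11 rises to a double bond. O10 is drawn with two single bonds in the product and carries no formal charge. C11 ends with two double bonds, one to C7 and one to the nitrogen, and with no hydrogen at all. The product is a ketenimine with a methyl group and a methoxy group on C7, and the hydrogen on the nitrogen stands where it stood in the reactant. The product has no formal charges.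

Both reactants carry a pair of opposite formal charges, and both products carry none. In the first reaction the positive charge sits on a nitrogen and the negative charge on a ring carbon, three bonds apart; in the second reaction the positive charge sits on an oxygen and the negative charge on the carbon next to it. In each drawing a single bond between two carbons becomes a double bond. Each drawing also gives up one bond outright: a ring bond to nitrogen in the first reaction, a bond from carbon to hydrogen in the second. The second reaction alone has a bond that forms, and its heavy atoms keep their connections, with a hydrogen the one atom that changes partner. In the first reaction a ring opens, and every hydrogen stays on its atom. The first reactant has eight heavy atoms, among them two nitrogens and one oxygen, with two methyl groups; the second has six, among them one nitrogen and one oxygen, with one methyl group. Among the contrasts between the two drawings stands this one: one or more of the bonds that form or break in the second reaction end at a hydrogen atom, in the first reaction none does; both start from one molecule and end as one; the two are paired because their electronic barriers lie within 5.0 kcal/mol, their heavy atoms within three, they share no molecule and are not of one class.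

Each species in the two drawings is a single neutral molecule. Each barrier is counted from the minimum at the reactant end of the path; all stand at ωB97M-V/def2-TZVP on geometries from B3LYP-D3(BJ)/def2-SVP in the gas phase. A frequency calculation at B3LYP-D3(BJ)/def2-SVP gives the zero-point and thermal terms; the temperature is 298.15 K. The barrier of the first reaction, kind by kind, in kcal/mol: 5.8 (electronic energy), 5.5 (with zero-point energy), 5.2 (enthalpy), 5.7 (free energy, harmonic, 1 atm), 5.6 (free energy, low modes after Grimme, 1 M). The barrier of the second reaction, kind by kind, in kcal/mol: 9.4 (electronic energy), 7.5 (with zero-point energy), 6.9 (enthalpy), 8.1 (free energy, harmonic, 1 atm), 8.0 (free energy, low modes after Grimme, 1 M). Moving the standard state from 1 atm to 1 M leaves both free-energy barriers as they are: in each reaction one species goes in and one saddle point comes out. What is left of the last step once the standard state is set aside, -0.1 in the first reaction and -0.1 kcal/mol in the second, is the low modes' treatment after Grimme.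

The second reaction's barrier is the higher in both: by 3.6 kcal/mol in electronic energy and by 2.4 kcal/mol in free energy (low modes after Grimme, 1 M), a gap narrower by 1.2 kcal/mol. Zero-point energy gives +1.6, the step to enthalpy +0.3, the step to free energy -0.7 and the last step 0.0 kcal/mol to the first reaction's barrier less the second's: in sum +1.2 kcal/mol, from -3.6 kcal/mol in electronic energy to -2.4 kcal/mol in free energy (low modes after Grimme, 1 M); a plus raises the first reaction's barrier against the second's. No other step moves the gap as far as zero-point energy does; that step leads in 74 of every 100 pairs of this kind (a hydrogen at the changing bonds in one reaction alone; both from one molecule to one) drawn as this one is, computed alike, in which one step leads at all; what zero-point energy gives, the step to free energy takes back in part. Adding zero-point energy moves the second reaction's barrier by -1.9 and the first reaction's by -0.3 kcal/mol: the second reaction's step is the lower by 1.6 kcal/mol.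

In the second reaction C11-H11 breaks at the carbon that stands between C7 and the imine nitrogen in the drawn reactant. Above 2,500 cm-1 the first reaction has ten modes in the reactant and ten at the saddle point, the second seven and six; in both the first count equals the number of bonds to hydrogen atoms; the second reaction has one such mode fewer at its saddle point and one bond to hydrogen that breaks, C11-H11; the first reaction has none fewer and none that breaks. Across the ring opening and the hydrogen shift, the modes above 2,500 cm-1 move the first reaction's barrier by 0.0 and the second's by -4.5 kcal/mol: the second reaction's part is the lower by 4.5 kcal/mol; all other modes together move the first's by -0.3 and the second's by +2.6 kcal/mol. For the ring opening paired with the hydrogen shift, the zero-point step is the lower where a hydrogen is among the atoms whose bonds form or break, as in 79 of 100 pairs of this kind; here every pair of the kind is counted, whichever step leads, and only the two zero-point steps are compared. The modes above 2,500 cm-1 are the stretches of the bonds to hydrogen; in the second reaction the hydrogen whose bond breaks has no such stretch at the saddle point, and that stretch's zero-point energy comes off the barrier; the modes above 2,500 cm-1 put 4.5 kcal/mol between the two zero-point steps, and all other modes together take back 2.9 kcal/mol of it.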